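Which of the new bonds in the following step is the shorter at its transition state? The reaction as drawn is `O=C(Nc1ccccc1Cl)/[CH:6]=[CH:9]/c1cccc(Cl)c1.C1[CH:2]=[CH:8][CH:5]=[CH:1]1.O=c1c(Nc2ccccc2)c(Nc2ccccc2)c1=O>>O=C(Nc1ccccc1Cl)[C@@H:6]1[C@@H:9](c2cccc(Cl)c2)[C@H:2]2C[C@@H:1]1[CH:5]=[CH:8]2.O=c1c(Nc2ccccc2)c(Nc2ccccc2)c1=O`. As drawn, the step is a Diels-Alder reaction of an unsaturated carbonyl compound with a squaramide beside it.

In the substrate, the alkene carbon C6 carries the amide carbonyl group, whose nitrogen bears a chlorinated phenyl ring, and the alkene carbon C9 carries another chlorinated phenyl ring. In the cyclopentadiene, C2 and C8 are doubly bonded, as are C5 and C1; C8 is joined to C5 by a single bond, and a methylene carbon links C1 to C2. The diphenylsquaramide, a four-membered ring with two carbonyl groups and two phenylamino groups, stands unchanged on both sides of the arrow.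

Comparing the reactants with the product, C9-C2 forms and C6-C1 forms. C6-C9 becomes a single bond; C2-C8 drops to a single bond; C5-C1 drops to a single bond; C8-C5 turns into a double bond. The carbon with the amide group meets C1, and the carbon with the aryl ring meets C2. The geometries and energies rest on a neural network potential, OrbMol v2. The potential mimics ωB97M-V with def2-TZVPD. Geometries and energies both include a correction from a small network trained on like steps at the potential's target DFT level.

Do the new bonds have equal lengths at the saddle point? There, C6-C1 at the saddle point, 2.26 Å, is longer than C9-C2, 2.15 Å. The reference for these bonds is C9-C2 at 1.57 Å at the product end and C6-C1 at 1.57 Å at the product end of the path.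

In what comes next, GFN2-xTB provided the Wiberg bond orders. How far have the new bonds formed at the transition state? They carry a bond order of 0.34 for C9-C2 at the saddle and a bond order of 0.28 for C6-C1. What has become of the alkene bond? The same structure has a bond order of 1.43 for C6-C9. And the diene? Its carbon chain shows a bond order of 1.45 for C2-C8, a bond order of 1.40 for C8-C5 and a bond order of 1.47 for C5-C1.

How large is the barrier, and where does the step end? Gas-phase electronic energy is meant, measured from the minimum on the reactant side; in that minimum the molecules form a single complex. The step requires an 18.1 kcal/mol barrier. It closes with a reaction energy of -21.2 kcal/mol, from start to end of the path, the products lying together as one complex. Only one starting conformer and arrangement of the partners was followed. Not drawn is a hydrogen bond at all three points, from a hydrogen on nitrogen of the diphenylsquaramide to a carbonyl oxygen (two bonds from C6). The drawing leaves out a hydrogen bond from another hydrogen on nitrogen of the diphenylsquaramide to a carbonyl oxygen (two bonds from C6), present at all three points. The carbonyl group on the alkene lies under the diene (endo), and the other approach is not told here.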